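`COC[C:2](/[CH:4]=[CH:5]\[CH:11]=[CH:8]/[CH:9]=[CH2:7])=[CH2:1]`

A: A methoxymethyl group sits on C2, right next to the methylene end C1. The other end of the chain, C7, is a methylene as well, and its neighbour C9 bears a hydrogen. The step is `COC[C:2](/[CH:4]=[CH:5]\[CH:11]=[CH:8]/[CH:9]=[CH2:7])=[CH2:1]>>COC/[C:2]1=[CH:4]/[CH:5]=[CH:11]\[CH:8]=[CH:9]/[CH2:7][CH2:1]1`.

B: Then C7-C1 forms, and the open chain becomes an eight-membered ring. What happens along the chain between those two ends?

A: Double and single bonds trade places there. C2-C1 drops to a single bond, C5-C4 drops to a single bond, C8-C11 drops to a single bond and C7-C9 drops to a single bond. C4-C2 rises to a double bond, C5-C11 rises to a double bond and C9-C8 rises to a double bond.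

A: The step drawn here, read from left to right, is an 8 pi electrocyclic ring closure of an octatetraene. The barrier is counted from the lowest conformer of the tetraene; the reactant end of the computed path is a coiled form of the chain that lies above that conformer, so a height counted from that end is smaller and is not the barrier of the reaction.

B: Where do the structures behind the energies come from?

A: The saddle point and the minima on both sides were optimised at B3LYP-D3(BJ)/def2-SVP in the gas phase. Every other level in this discussion is a single point on those geometries.

B: Then three questions are open. How high is the barrier at the level of the geometries, how far does the number differ at each other level, and what is the reaction energy at each?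

A: Unless something else is named, an energy here is an electronic energy at B3LYP-D3(BJ)/def2-SVP in the gas phase and a barrier is counted from the reactant at its lowest located minimum. The calculation gives the ring closure a barrier of 10.5 kcal/mol in electronic energy above the reactant at its lowest located minimum at B3LYP-D3(BJ)/def2-SVP in the gas phase. The step as a whole carries a reaction energy of -14.5 kcal/mol in electronic energy between the reactant and the product, each at its lowest located minimum at B3LYP-D3(BJ)/def2-SVP in the gas phase.

B: What does B3LYP-D3(BJ)/6-31G(d) give, with its other basis set?

A: That single point has a barrier of 10.1 kcal/mol in electronic energy above the reactant at its lowest located minimum at B3LYP-D3(BJ)/6-31G(d)//B3LYP-D3(BJ)/def2-SVP in the gas phase. Beside it stands a reaction energy of -14.4 kcal/mol in electronic energy between the reactant and the product, each at its lowest located minimum at B3LYP-D3(BJ)/6-31G(d)//B3LYP-D3(BJ)/def2-SVP in the gas phase. Going from B3LYP-D3(BJ)/def2-SVP to B3LYP-D3(BJ)/6-31G(d)//B3LYP-D3(BJ)/def2-SVP, in electronic energy in the gas phase, moves the barrier, counted from the reactant at its lowest located minimum, by 0.4 kcal/mol: the two values count as about the same.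

B: And the next level, M06-2X/6-311+G(d,p)?

A: Here the ring closure has a barrier of 12.6 kcal/mol in electronic energy above the reactant at its lowest located minimum at M06-2X/6-311+G(d,p)//B3LYP-D3(BJ)/def2-SVP in the gas phase. The step carries a reaction energy of -16.8 kcal/mol in electronic energy between the reactant and the product, each at its lowest located minimum at M06-2X/6-311+G(d,p)//B3LYP-D3(BJ)/def2-SVP in the gas phase. Going from B3LYP-D3(BJ)/def2-SVP to M06-2X/6-311+G(d,p)//B3LYP-D3(BJ)/def2-SVP, in electronic energy in the gas phase, raises the barrier, counted from the reactant at its lowest located minimum, by 2.1 kcal/mol.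

B: What of ωB97X-D/def2-TZVP?

A: The same structures yield a barrier of 12.9 kcal/mol in electronic energy above the reactant at its lowest located minimum at ωB97X-D/def2-TZVP//B3LYP-D3(BJ)/def2-SVP in the gas phase. For the whole step there is a reaction energy of -17.7 kcal/mol in electronic energy between the reactant and the product, each at its lowest located minimum at ωB97X-D/def2-TZVP//B3LYP-D3(BJ)/def2-SVP in the gas phase. Going from B3LYP-D3(BJ)/def2-SVP to ωB97X-D/def2-TZVP//B3LYP-D3(BJ)/def2-SVP, in electronic energy in the gas phase, raises the barrier, counted from the reactant at its lowest located minimum, by 2.4 kcal/mol.

B: And ωB97M-V/def2-TZVP, the remaining name?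

A: There the ring closure has a barrier of 13.6 kcal/mol in electronic energy above the reactant at its lowest located minimum at ωB97M-V/def2-TZVP//B3LYP-D3(BJ)/def2-SVP in the gas phase. The step carries a reaction energy of -17.7 kcal/mol in electronic energy between the reactant and the product, each at its lowest located minimum at ωB97M-V/def2-TZVP//B3LYP-D3(BJ)/def2-SVP in the gas phase. Going from B3LYP-D3(BJ)/def2-SVP to ωB97M-V/def2-TZVP//B3LYP-D3(BJ)/def2-SVP, in electronic energy in the gas phase, raises the barrier, counted from the reactant at its lowest located minimum, by 3.1 kcal/mol.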